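The step as drawn is `C/[N:9]=[C:4](\c1ccc(Cl)cc1)[N:8]=[N+:1]=[N-:5]>>C[n:9]1[c:4](-c2ccc(Cl)cc2)[n:8][n:1][n:5]1`. The step drawn here, read from left to right, is an azide-tetrazole ring closure. On the reactant side, the reacting nitrogen N9 carries a methyl group and stands in a double bond to C4, and C4 carries a para-chlorophenyl group. C4 also bears the azide chain through N8, and this chain runs on through N1 to its end atom N5, with a formal positive charge on N1 and a formal negative charge on N5. The drawing places the methyl group and N8 on opposite sides of the N9-C4 double bond, with the para-chlorophenyl group on the same side as the methyl group. The reactant is open-chain, and N9 and N5 share no bond. The product is a single molecule built on a five-membered ring of four nitrogens and one carbon. The new bond is N9-N5, and it closes the ring. No atom parts from any other atom in the drawing, and no bond breaks outright. In the alternating-bond form of the ring, N9-C4 and N8-N1 each drop to a single bond and C4-N8 rises to a double bond. The formal charges on N1 and N5 are gone, and the product is drawn with none.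

A single level serves throughout, B3LYP-D3(BJ)/def2-SVP in the gas phase, for geometries and harmonic frequencies too; each reaction energy is the difference between the reactant and the product, each at its lowest located minimum: what the product side has, less what the reactant side has; throughout this class one molecule becomes another; 298.15 K, every species an ideal gas at 1 atm. In electronic energy the reaction energy is -17.9 kcal/mol, in free energy -15.4 kcal/mol: this step's correction comes to +2.5 kcal/mol. +1.5 kcal/mol is the entropy term by itself: with the count of molecules unchanged, translation carries over and rotation nearly so; the rest of the correction, +1.0 kcal/mol, is zero-point energy and thermal enthalpy. Across all classes, over 14,077 computed steps in which one molecule becomes another (none larger than 26 non-hydrogen atoms), around a median of 0.0 kcal/mol, four in five of the corrections lie from -1.7 kcal/mol to +2.8 kcal/mol; for a step whose class is not counted, that gives: the electronic reaction energy as it stands, margin 2.8 kcal/mol. The 401 steps counted for this class have their median correction at +2.2 kcal/mol, and four in five of the corrections lie between +1.9 kcal/mol and +2.7 kcal/mol; the step told here stands inside that range. On a further step of the class the estimate of the reaction energy in free energy is its electronic reaction energy plus 2.2 kcal/mol, give or take 0.5 kcal/mol (how far that range reaches from its median); it is the correction's spread that the margin measures: how accurate the reaction energy is at this level is another matter. This step by the coarser rule: -17.9 kcal/mol unchanged, against -15.4 kcal/mol from the calculation, a gap of 2.5 kcal/mol, inside that rule's margin of 2.8 kcal/mol. Worked with the class's median, -17.9 kcal/mol plus 2.2 kcal/mol comes to -15.7 kcal/mol, 0.3 kcal/mol from the computed -15.4 kcal/mol, inside the class's margin of 0.5 kcal/mol; of the two the class's rule lands nearer.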